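The step `N[CH2:8][C:1](N)(C[CH:7]=[O:6])[OH:9]>>N[CH2:8][CH:7](C[C:1](N)=[O:9])[OH:6]` starts from an open-chain molecule in which C1 bears an amino group, a hydroxyl group made up of O9 and H9, the methylene carbon C8 and a second methylene carbon. The steps of one class all share one pattern of changing bonds between the same elements; in this step a carbon-carbon bond forms, a hydrogen-oxygen bond forms, a carbon-carbon bond breaks, a hydrogen-oxygen bond breaks, a carbon-oxygen single bond becomes a double bond and a carbon-oxygen double bond becomes a single bond; the members are steps that start from one molecule, taken from two public data sets and computed anew. Of a structure only the changing bonds, and which of them have an atom in common, decide on membership; 10 non-hydrogen atoms is the largest member's size. That second methylene carbon joins C1 to C7, the aldehyde carbon, which bears O6 by a double bond and one hydrogen. C8 carries an amino group of its own and two hydrogens. The four atoms bonded to C1 are two carbons, a nitrogen and an oxygen, and C1 itself bears no hydrogen. Two bonds form, C7-C8 and O6-H9, and two break, C8-C1 and O9-H9. C1-O9 rises to a double bond and C7-O6 drops to a single bond. At the saddle point the six reacting atoms C1, C8, C7, O6, H9 and O9 form a ring. The product is an amide at C1, where O9 is now the carbonyl oxygen next to the amino group, and a secondary alcohol at C7, which now bears C8, the hydroxyl group of O6 and the former H9, and one hydrogen. Geometries from B3LYP-D3(BJ)/def2-SVP; on them electronic energies in the gas phase, barriers from the minimum at the reactant end of the path. Between B3LYP/def2-SVP and B3LYP-D3(BJ)/def2-SVP this step's barrier moves by -1.5 kcal/mol: from 48.5 kcal/mol to 47.0 kcal/mol. That move has a median of -0.9 kcal/mol in its class (178 steps computed alike) and runs from -1.9 kcal/mol to 0.0 kcal/mol in eight of ten: this step lies inside that span. The class moves by -0.9 kcal/mol in the median, by less than its allowance; on a single step the median may help or not; for a next step of this class computed alike, add the class's median to its barrier at B3LYP/def2-SVP and allow 1.0 kcal/mol either way for the barrier at B3LYP-D3(BJ)/def2-SVP: in the class itself that held for eight of ten or more of the steps. With nothing added this step's barriers at B3LYP/def2-SVP and at B3LYP-D3(BJ)/def2-SVP lie 1.5 kcal/mol apart; the sum with the median, 47.6 kcal/mol, is 0.6 kcal/mol off, within the allowance. This step is one of the 178 steps counted. With the geometries unchanged, a better level, ωB97M-V/def2-TZVP, gives this step a barrier of 56.1 kcal/mol.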